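The bonds to be made and broken are named by the labels in `O=[C:5]=[CH:7]Cl.BrC=[C:6]=[O:2]>>O=[C:5]1[C@@H:7](Cl)/[C:6](=C\Br)[O:2]1`. As drawn, from left to right, this step is a [2+2] cycloaddition of two ketenes to a 4-alkylidene beta-lactone (the diketene type). C7-C6 and C5-O2 are the two bonds to make, and C7-C5 and C6-O2 are the two that go from double to single.

The two starting molecules are built alike. Each is a ketene with one halogen: an oxygen, a central carbon and an end carbon stand in a row, joined by two double bonds, and the end carbon carries the halogen and one hydrogen. In chloroketene the central carbon is C5 and the end carbon is C7, so C7 holds the chlorine. The oxygen of this molecule carries no label. In bromoketene the central carbon is C6 and the oxygen is O2, and the end carbon, which holds the bromine, carries no label. Neither molecule has any other substituent.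

C7-C6 forms between the end carbon of chloroketene and the central carbon of bromoketene. C5-O2 forms between the central carbon of chloroketene and the oxygen of bromoketene. C7-C5 drops to a single bond, and C6-O2 drops to a single bond. Chloroketene thus reacts across its carbon-carbon double bond, and bromoketene across its carbon-oxygen double bond.

The product holds one new four-membered ring, made of C5, C7, C6 and O2. In it C5 bears its carbonyl oxygen, C7 bears chlorine and hydrogen as a stereocentre drawn in one configuration, and C6 bears the bromine-bearing carbon through an exocyclic double bond, drawn with one fixed geometry.

In this class two molecules meet at the saddle point; level, geometries and harmonic frequencies: B3LYP-D3(BJ)/def2-SVP, gas phase; both barriers count from the separated molecules. Vibrations keep half a quantum each even at absolute zero: the zero-point energy; its change on the way to the saddle point goes into the barrier. The barrier goes from 15.4 kcal/mol in electronic energy to 16.4 kcal/mol with zero-point energy: by +1.0 kcal/mol. In the 272 reactions counted for this class the median correction is +1.3 kcal/mol, four in five from +0.8 kcal/mol to +1.9 kcal/mol. Adding 1.3 kcal/mol to the electronic barrier of each of these reactions gave the one with zero-point energy to within 0.6 kcal/mol in at least four cases in five: the margin to keep. For this reaction the sum is 16.7 kcal/mol, the computed barrier 16.4 kcal/mol: a gap of 0.3 kcal/mol, inside the margin.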